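In `COC[C@H:4](C)[CH2:9][O:8][C:1](C)=[O:6]>>COC[C:4](C)=[CH2:9].C[C:1](=[O:8])[OH:6]` the bond to make is H4-O6, and the bonds to break are H4-C4 and C9-O8. As drawn, from left to right, this step is an ester pyrolysis (syn elimination of an acid from a carboxylic or carbonic ester).

The starting material is the acetate ester of a primary alcohol, and it reads easily from the acid end. C1 is the acyl carbon: it carries a methyl group, a double bond to O6 and a single bond to O8. O8 is the ester oxygen, and it links C1 to C9, a methylene carbon with two hydrogens. C9 is joined to C4, the stereocentre of the molecule. Besides C9, C4 holds a methyl group, a methoxymethyl group and H4, its one hydrogen. The methyl group on C1 and the whole methoxymethyl group, ether oxygen included, have no bond among those that change.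

The changes run around the ester. H4 passes from C4 to O6, which starts as the carbonyl oxygen. C9-O8 breaks, and this parts the alkyl portion from the acid portion. C4-C9 rises to a double bond. O8-C1 rises to a double bond, and C1-O6 drops to a single bond. At the saddle point the reacting atoms H4, O6, C1, O8, C9 and C4 form a ring of six atoms.

Two molecules come out. One is the alkene `[CH2:9]=[C:4](C)COC`, in which C4 bears the methyl and methoxymethyl groups, has no hydrogen and is no longer a stereocentre, while C9 is a terminal methylene. The other is acetic acid, `C[C:1](=[O:8])[OH:6]`, with the former H4 now on O6.

Geometries from B3LYP-D3(BJ)/def2-SVP; on them electronic energies in the gas phase, barriers from the reactant at its lowest located minimum. +0.3 kcal/mol: by so much this step's barrier moves from B3LYP/def2-SVP, 49.7 kcal/mol, to B3LYP-D3(BJ)/def2-SVP, 50.0 kcal/mol. Eight of ten of the 48 steps of its class computed alike show a move between -1.2 kcal/mol and +0.4 kcal/mol, with a median of -0.4 kcal/mol: this step lies inside that span. A small median move, -0.4 kcal/mol: on a next step of this class computed alike allow for 0.8 kcal/mol around the barrier at B3LYP/def2-SVP with the median added: so near the sum came to the barrier at B3LYP-D3(BJ)/def2-SVP in eight of ten or more of these steps. On this step itself 49.7 kcal/mol with the median added gives 49.3 kcal/mol, 0.7 kcal/mol from the 50.0 kcal/mol at B3LYP-D3(BJ)/def2-SVP: within that allowance.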